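In `C[O:7][CH2:3][C@@H:4](O)CO>>C[O+:7]=[CH-:3].OC[CH2:4]O`, C4-H3 forms, while C3-H3 and C3-C4 break. The steps of its class are taken from two public data sets and computed anew: those in which the same pattern of bonds between the same elements forms, breaks and changes in order.

The reactant is a three-carbon chain, the methyl ether of glycerol, and it is the one molecule on the left of the arrow: no other reagent is drawn. Its end carbon C3 carries O7, H3, a second hydrogen and C4. O7 links C3 to the methyl group. C4 is a stereocentre as drawn, and it carries C3, a hydroxyl group, one hydrogen and a hydroxymethyl group. That hydroxymethyl group is the far end of the chain; neither it nor the hydroxyl group on C4 has a bond that changes.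

H3 starts on C3 and ends on its neighbour C4. C3-H3 breaks and C4-H3 forms. C3-C4 breaks in the same step, and one molecule becomes two. O7-C3 rises to a double bond. At the saddle point three of the four named atoms, C3, C4 and H3, form a ring, and O7-C3 lies outside it.

One product is a small fragment in which C3 keeps its second hydrogen and bears a formal negative charge, while O7 keeps the methyl group and bears a formal positive charge. The other product is ethylene glycol, where C4 now bears the former H3 in the place of C3 and is a stereocentre no longer.

Barriers from the minimum at the reactant end of the path, in electronic energy, in the gas phase, on geometries optimised at B3LYP-D3(BJ)/def2-SVP. 82.0 kcal/mol at M06-2X/def2-TZVP, 81.7 kcal/mol at ωB97M-V/def2-TZVP: this step's barrier moves by -0.3 kcal/mol between the two. Of its class 223 steps are computed alike: for them that move has a median of -0.8 kcal/mol, and eight of ten lie between -2.2 kcal/mol and -0.2 kcal/mol: this step lies inside that span. Add the class's median to a barrier at M06-2X/def2-TZVP: in eight of ten or more of these steps the sum lay within 1.4 kcal/mol of the barrier at ωB97M-V/def2-TZVP; on a next step of the class allow for as much. This step's own sum, 81.2 kcal/mol, misses its barrier at ωB97M-V/def2-TZVP by 0.5 kcal/mol: within the allowance; without the median added the miss is 0.3 kcal/mol; this step is one of the 223 steps counted.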